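A blind forecast of this step starts from drawings alone: the forecaster could see the two structures, the bonds that change, the level and the medium, and it could see no number of the calculation. Partner A is `C=[C:4]=[CH:2][CH2:3]N`, which bears H3, C2, C3 and C4, and partner B is `[H]/[N:5]=[CH:6]/O`, which bears N5 and C6. In partner A, C4 is the middle carbon of the allene unit, doubly bonded to a methylene end and to C2; C2 carries C3, and C3 bears the amino group and H3. In partner B, N5 is doubly bonded to C6, and C6 bears the hydroxyl group. Across the step, C6-C4 forms, N5-H3 forms and C3-H3 breaks. In the same step C4-C2 drops to a single bond, C2-C3 rises to a double bond and C6-N5 drops to a single bond. The reacting atoms C6, C4, C2, C3, H3 and N5 make up a ring of six atoms at the transition state.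

The forecaster pictured an ene reaction with partner A as the ene component and partner B as the enophile. It reasoned that C4 would attack C6 while H3 migrated from C3 to N5 in one transition state. The forecaster argued that the amino group on C3 should stabilise the positive character developing there. It expected the new double bond to be conjugated with the amino lone pair and with the double bond at C4. The forecaster judged the imine a polarised enophile and its nitrogen a good hydrogen acceptor. Attack at the middle allene carbon should add driving force by giving a conjugated diene. It concluded that the barrier should lie under that of a plain hydrocarbon ene reaction. The forecaster also guessed a length for the stretched C3-H3 bond and for the forming C6-C4 distance. It expected a transition state midway along the path, since the hydrogen would be partly transferred and the carbon-carbon bond partly formed.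

The geometry of the saddle point comes next. The product holds C6-C4 measuring 1.53 Å at the product end of the path, and the optimised saddle point has C6-C4 measuring 2.52 Å at the transition state. The forecast of 2.15 Å for C6-C4 is 0.37 Å shorter than the calculated value. For the bond that breaks, the path starts from C3-H3 measuring 1.10 Å at the reactant end of the path, and the saddle point has C3-H3 measuring 1.63 Å at the transition state. The forecast of 1.35 Å for C3-H3 is 0.28 Å shorter than the calculated value. The new bond to nitrogen appears with N5-H3 measuring 1.02 Å at the product end of the path and, at the saddle point, N5-H3 measuring 1.14 Å at the transition state.

By bond order is meant the Wiberg bond order in the IAO basis, by charge the IAO charge, at B3LYP-D3(BJ)/def2-SVP. The optimised structure carries a bond order of 0.19 for C6-C4 at the transition state, a bond order of 0.64 for N5-H3 and a bond order of 0.24 for C3-H3. The three bonds whose order changes stand at a bond order of 1.56 for C4-C2, a bond order of 1.34 for C2-C3 and a bond order of 1.43 for C6-N5. C6-C4 has covered 20% of the way to its product bond order; N5-H3 has covered 70% of the way to its product bond order; C3-H3 has covered 73% of the way to its product bond order. The three forming and breaking bonds have made 54% of their change in bond order on average. The blind forecast that the transition state would be central holds: the transition state is central. Along the path the bonds change in one stage. Along the path C3-H3 changes before C6-C4, and along the path N5-H3 changes before C6-C4. Along the path C3-H3 and N5-H3 change together.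

Energies close the account. Unless something else is named, an energy here is an electronic energy at ωB97M-V/def2-TZVP on geometries from B3LYP-D3(BJ)/def2-SVP in the gas phase, and a barrier is counted from the separated molecules. On the frontier orbitals, the gap from the HOMO of partner B to the LUMO of partner A at B3LYP-D3(BJ)/def2-SVP, 8.0 eV, is larger than the gap from the HOMO of partner A to the LUMO of partner B at B3LYP-D3(BJ)/def2-SVP, 6.9 eV. The charge at the saddle point moves between the partners: partner B has given up 0.09 e of charge at the transition state, and partner A has taken up 0.09 e of charge at the transition state. The energy of the saddle point splits into distortion and interaction. The electronic distortion energy of partner A at B3LYP-D3(BJ)/def2-SVP in the gas phase, 61.5 kcal/mol, is larger than that of partner B, 9.9 kcal/mol. Between the two partners the calculation finds an electronic interaction energy of -47.0 kcal/mol between the two distorted partners at the transition state at B3LYP-D3(BJ)/def2-SVP in the gas phase. The 61.5 kcal/mol of electronic energy to distort partner A, the 9.9 kcal/mol of electronic energy to distort partner B and the electronic interaction energy of -47.0 kcal/mol between them add up to the barrier of 24.4 kcal/mol in electronic energy above the separated molecules at B3LYP-D3(BJ)/def2-SVP in the gas phase. For the step as a whole, the calculation gives a barrier in electronic energy above the separated molecules at ωB97M-V/def2-TZVP//B3LYP-D3(BJ)/def2-SVP in the gas phase that comes to 37.5 kcal/mol. The blind forecast of 27.0 kcal/mol for the barrier in electronic energy above the separated molecules at ωB97M-V/def2-TZVP//B3LYP-D3(BJ)/def2-SVP in the gas phase lies 10.5 kcal/mol under the calculated value.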